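The forecaster thought at once of a poor pairing: an azide meeting an internal alkyne with only alkyl-type arms. The drawing before it was this: `CC[N:4]=[N+:6]=[N-:3].CC(=O)OC[C:2]#[C:1]C>>CC[n:4]1[n:6][n:3][c:2](COC(C)=O)[c:1]1C`. The step drawn here, read from left to right, is a 1,3-dipolar cycloaddition of an azide to an alkyne. Partner A is `CC[N:4]=[N+:6]=[N-:3]`, which bears N3, N4 and N6, and partner B is `C[C:1]#[C:2]COC(C)=O`, which bears C1 and C2.

What can be read off the drawing without any calculation? In partner A, N4 carries the ethyl group, N6 stands in the middle with a positive formal charge, and N3 is the terminal nitrogen with a negative one. In partner B, C1 and C2 are joined by the triple bond. C1 carries a methyl group, and C2 carries a methylene arm that ends in the ester group. N4-C1 and N3-C2 are the new bonds, and the product ring has five atoms.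

What has to be known before anyone can name a barrier? The forecaster reasoned that the step would depend on bending both partners out of linearity. It argued that such distortion would cost a great deal, so the barrier should be high.

What about the two new bonds, then? The forecaster reasoned that the ester group would make C2 slightly more electrophilic by induction, which is probably mistaken, as such a group usually makes the far carbon, C1, the more electrophilic one. It mistook N3 for the more nucleophilic end of the azide, which is in fact the substituted nitrogen, N4. It thought the effect would be mild because a methylene stands between the ester group and the alkyne. It assumed that the ethyl group and the methyl group would make similar demands. It expected N3-C2 at the transition state to be a little shorter than N4-C1.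

And what would the saddle point look like? The forecaster judged that the high barrier would make the transition state central.

Each of these claims now needs its number. Does anything lie between the two ends of the path? The path has a single stage, and its saddle point has a single imaginary frequency of 398i cm-1. Before any energy can mean something, its terms have to be fixed: the level is ωB97M-V/def2-TZVP//B3LYP-D3(BJ)/def2-SVP in the gas phase, the energies are given in enthalpy and a barrier is counted from the complex of the two partners, unless something else is named.

How high is the climb? The calculation arrives at a barrier of 24.8 kcal/mol above the complex of the two partners, in enthalpy at ωB97M-V/def2-TZVP//B3LYP-D3(BJ)/def2-SVP in the gas phase. The blind forecast of 25.5 kcal/mol for the barrier in enthalpy above the complex of the two partners at ωB97M-V/def2-TZVP//B3LYP-D3(BJ)/def2-SVP in the gas phase proved 0.7 kcal/mol too high, which counts as a hit. The step as a whole comes with a reaction energy that comes to -65.9 kcal/mol between the minima at the two ends of the path, in enthalpy at ωB97M-V/def2-TZVP//B3LYP-D3(BJ)/def2-SVP in the gas phase.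

Which pairing of frontier orbitals has the narrower gap? Partner A has the HOMO of partner A at -7.0 eV at B3LYP-D3(BJ)/def2-SVP and the LUMO of partner A at -0.7 eV at B3LYP-D3(BJ)/def2-SVP. Partner B has the HOMO of partner B at -7.1 eV at B3LYP-D3(BJ)/def2-SVP and the LUMO of partner B at 0.2 eV at B3LYP-D3(BJ)/def2-SVP. The gap from the HOMO of partner B to the LUMO of partner A at B3LYP-D3(BJ)/def2-SVP, 6.4 eV, is smaller than the gap from the HOMO of partner A to the LUMO of partner B at B3LYP-D3(BJ)/def2-SVP, 7.2 eV.

What are the distances at the saddle point itself? The optimised structure has N3-C2 at 2.19 Å at the transition state. The forecast of 2.15 Å for N3-C2 proved 0.04 Å too short, which counts as a hit. Its other new bond stands with N4-C1 at 2.20 Å. The forecast of 2.25 Å for N4-C1 proved 0.05 Å too long, which counts as a hit. For scale, the ring has N4-C1 at 1.36 Å at the product end of the path and N3-C2 at 1.36 Å.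

Distances alone leave a question open, and a second measure is needed. By bond order is meant the Wiberg bond order in the IAO basis, by charge the IAO charge, at B3LYP-D3(BJ)/def2-SVP. The saddle point has an N4-C1 bond order of 0.27 at the transition state and an N3-C2 bond order of 0.29. Within partner A stand an N4-N6 bond order of 1.46 and an N6-N3 bond order of 2.12. Partner B has a C1-C2 bond order of 2.47.

What motion carries the system across the saddle point? In that mode, N4-C1 makes up 43% of the stretching of the two forming bonds in the imaginary mode. How do the forming bonds compare in progress? At the transition state, N3-C2 and N4-C1 are about equally far along. And how far have they come? The two forming bonds have made 21% of their change in bond order on average at the transition state. The blind forecast that the transition state would be central does not hold: the saddle point is early.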